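Look at the step on the board: `CC/[CH:7]=[CH:3]\[CH:2]=[CH2:4].N#C[C:8]#[CH:5]>>CC[C@H:7]1[CH:3]=[CH:2][CH2:4][C:8](C#N)=[CH:5]1`. Which bonds have to be made? Two bonds form, C4-C8 and C7-C5. Which have to be broken? As drawn, none breaks outright, but several change their order: C3-C7 drops to a single bond, C4-C2 drops to a single bond, C8-C5 drops from a triple to a double bond, and C2-C3 rises to a double bond. In the product, C7 carries the ethyl group, C8 carries the cyano group, and the six carbons C7, C3, C2, C4, C8 and C5 make up a ring.

As drawn, from left to right, this step is a Diels-Alder reaction with an alkyne as the dienophile.

At the saddle point the reacting atoms form a ring of six atoms. That saddle point and the minima on both sides were optimised at B3LYP-D3(BJ)/def2-SVP, and every other level you meet today is a single point on those geometries. So what is open? How high is the barrier at each level, what is the reaction energy at each, and how far does each barrier stand from the one at the geometry's own level?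

The level is B3LYP-D3(BJ)/def2-SVP in the gas phase, the energies are given in electronic energy and a barrier is counted from the separated molecules, unless something else is named. Your starting value is a barrier of 17.5 kcal/mol at B3LYP-D3(BJ)/def2-SVP in the gas phase, in electronic energy, above the separated molecules. The first single point gives a barrier of 25.9 kcal/mol at B3LYP/def2-SVP//B3LYP-D3(BJ)/def2-SVP in the gas phase, in electronic energy, above the separated molecules. Put a different basis set on the geometry's own level and you arrive at a barrier of 16.2 kcal/mol at B3LYP-D3(BJ)/6-31G(d)//B3LYP-D3(BJ)/def2-SVP in the gas phase, in electronic energy, above the separated molecules. The next single point yields a barrier of 22.3 kcal/mol at M06-2X/6-311+G(d,p)//B3LYP-D3(BJ)/def2-SVP in the gas phase, in electronic energy, above the separated molecules. Its partner on another basis set delivers a barrier of 20.8 kcal/mol at M06-2X/6-31G(d)//B3LYP-D3(BJ)/def2-SVP in the gas phase, in electronic energy, above the separated molecules. The remaining single point comes to a barrier of 16.0 kcal/mol at PBE0-D3(BJ)/def2-SVP//B3LYP-D3(BJ)/def2-SVP in the gas phase, in electronic energy, above the separated molecules.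

Now the reaction energies, taken in the same order. You begin with a reaction energy of -67.8 kcal/mol at B3LYP-D3(BJ)/def2-SVP in the gas phase, in electronic energy, between the separate, relaxed molecules of the two sides. Next comes a reaction energy of -60.0 kcal/mol at B3LYP/def2-SVP//B3LYP-D3(BJ)/def2-SVP in the gas phase, in electronic energy, between the separate, relaxed molecules of the two sides. The third value is a reaction energy of -68.7 kcal/mol at B3LYP-D3(BJ)/6-31G(d)//B3LYP-D3(BJ)/def2-SVP in the gas phase, in electronic energy, between the separate, relaxed molecules of the two sides. Then you have a reaction energy of -67.1 kcal/mol at M06-2X/6-311+G(d,p)//B3LYP-D3(BJ)/def2-SVP in the gas phase, in electronic energy, between the separate, relaxed molecules of the two sides. The fifth entry is a reaction energy of -71.7 kcal/mol at M06-2X/6-31G(d)//B3LYP-D3(BJ)/def2-SVP in the gas phase, in electronic energy, between the separate, relaxed molecules of the two sides. The sixth is a reaction energy of -78.4 kcal/mol at PBE0-D3(BJ)/def2-SVP//B3LYP-D3(BJ)/def2-SVP in the gas phase, in electronic energy, between the separate, relaxed molecules of the two sides.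

And the shifts of the barrier? Go through the levels once again, always starting from the geometry's own. For the first single point, from B3LYP-D3(BJ)/def2-SVP to B3LYP/def2-SVP//B3LYP-D3(BJ)/def2-SVP the barrier, counted from the separated molecules, rises by 8.4 kcal/mol; both barriers are in electronic energy in the gas phase. For the level with the other basis set, from B3LYP-D3(BJ)/def2-SVP to B3LYP-D3(BJ)/6-31G(d)//B3LYP-D3(BJ)/def2-SVP the barrier, counted from the separated molecules, falls by 1.3 kcal/mol; both barriers are in electronic energy in the gas phase. Now the pair of single points that share a name. From B3LYP-D3(BJ)/def2-SVP to M06-2X/6-311+G(d,p)//B3LYP-D3(BJ)/def2-SVP the barrier, counted from the separated molecules, rises by 4.8 kcal/mol; both barriers are in electronic energy in the gas phase. From B3LYP-D3(BJ)/def2-SVP to M06-2X/6-31G(d)//B3LYP-D3(BJ)/def2-SVP the barrier, counted from the separated molecules, rises by 3.3 kcal/mol; both barriers are in electronic energy in the gas phase. One level remains, and here from B3LYP-D3(BJ)/def2-SVP to PBE0-D3(BJ)/def2-SVP//B3LYP-D3(BJ)/def2-SVP the barrier, counted from the separated molecules, falls by 1.5 kcal/mol; both barriers are in electronic energy in the gas phase.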